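How high is the barrier of this step? Start with the drawing, a fluorophenyl pyridine aldehyde beside a ruthenium hydride: `Fc1cccc(-c2ncccc2[CH:2]=[O:1])c1.[RuH:5]1<-2<-3<-4<-5<-6(<-[NH2:4]CC[N]1S(=O)(c1ccc(C)cc1)=O)<-[cH]1[c]6(C)[cH]2[c]5([cH]4[c]13C)C>>Fc1cccc(-c2ncccc2[CH2:2][OH:1])c1.[Ru:5]<-1<-2<-3<-4<-56(<-[cH]7[c]5(C)[cH]1[c]2(C)[cH]3[c]74C)[N](CC[NH:4]6)S(=O)(=O)c1ccc(cc1)C`. What happens here is the reduction of a carbonyl group by a ruthenium hydride and the amine bound beside it. An arrow in the drawing marks a ligand atom that lends electrons to the metal, and arrows from neighbouring carbons stand for one side-on hold. The origin of both energies and geometries is OrbMol v2, a neural network potential. What sits on the metal? At the start Ru5 holds mesitylene and a tosylated ethylenediamine. Ru5 also holds H5, and N4 of the diamine holds H4. In the partner, C2 carries O1 and sits on the pyridine ring, and the neighbouring ring carbon bears the fluorophenyl group. In the drawing C2-H5 and O1-H4 form while Ru5-H5 and N4-H4 break. At the start and at the end the two drawn molecules form a single complex. The aromatic ring on C2 points away from the ring ligand of Ru5, and the opposite arrangement was not computed.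

The forecaster was given the drawing, the kind of step, the method and a note on the starting form, and no number. The forecaster judged the hydride on Ru5 fairly soft, with electron-rich mesitylene behind the metal, and reasoned that the tosylated nitrogen tempered this while it stabilised the metal amide at the end. It expected H4 to hold O1 by a hydrogen bond already at the start, which lowered the barrier counted from there. It judged C2 an unhindered aldehyde carbon, made more electrophilic by the electron-poor pyridine ring, and allowed only a slight rise for the lost contact between the aryl group and mesitylene. It therefore expected a low barrier. It pictured one concerted but uneven passage through a fairly early saddle point, with H5 moving first and H4 staying largely on N4. It reasoned that the new bonds to H5 and H4 offset the cost of the metal amide, and that the alcohol stayed hydrogen-bonded to the amide nitrogen, and it expected a mildly exothermic step.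

What does the saddle point look like? At the transition state the hydride lies nearer to carbon than to the metal but still bridges both, and the proton is on the move. C2-H5 stands at 1.21 Å in the transition structure, and at the transition state Ru5-H5 reads 1.91 Å. O1-H4 is 1.32 Å at the saddle point, and N4-H4 is 1.18 Å at the saddle. The angle Ru5-H5-C2 is 141° at the saddle point, and the angle N4-H4-O1 measures 166° in the transition state. At the transition state O1-C2 stands at 1.33 Å, and Ru5-N4 is 2.09 Å at the saddle point. No bond lengths are given for the start and the end, as too few were checked. A stop on the way, at an ion pair in which only the hydride has moved, is not ruled out by this method, and it would mean a second saddle point.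

Now turn to the energies. OrbMol v2 aims to copy ωB97M-V/def2-TZVPD, and a small network trained at this level on like steps corrected the electronic energies. Electronic energies hold no zero-point energy, and a hydrogen moves in this step. Barriers are counted from the first minimum, as gas-phase electronic energy. From the start, you face a climb of 16.1 kcal/mol to the saddle point. The barrier starts from a single conformer and arrangement of the partners, and a lower one is not ruled out. The step ends 2.0 kcal/mol above its start, which leaves a barrier that comes to 14.1 kcal/mol for the way back.

How did the forecast fare? The forecast of 7.0 kcal/mol for the barrier ended up 9.1 kcal/mol too low. For end minus start the guess was -4.0 kcal/mol, 6.0 kcal/mol too low. For C2-H5 in the transition state the guess was 1.62 Å, 0.41 Å too long, and the guess of 1.73 Å for Ru5-H5 in the transition state turned out 0.18 Å too short. Only this step of the cycle was calculated.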